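Two bonds have to be made in `N#CC[N:1]=[N+:6]=[N-:3].COC(=O)C[C:4]#[C:9]C>>COC(=O)C[c:4]1[n:3][n:6][n:1](CC#N)[c:9]1C`: N1-C9 and N3-C4.

As drawn, from left to right, this step is a 1,3-dipolar cycloaddition of an azide to an alkyne.

What are the two molecules? The first is an azide, a chain of three nitrogens in which N1-N6 and N6-N3 are drawn double, with a formal plus charge on N6 and a formal minus charge on N3. N1 carries a methylene bearing the cyano group. The second is an alkyne with C9-C4 drawn triple. C4 carries a methylene joined to the carbonyl carbon of a methyl ester, and C9 carries a methyl group.

Which atom meets which? The terminal nitrogen N3 bonds to C4, the alkyne end with the ester side chain. N1, the nitrogen with the cyano-bearing methylene, bonds to C9, the alkyne end with the methyl group.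

What comes out? The product is a triazole, a ring of five atoms running C4, N3, N6, N1, C9. N1-N6, N6-N3 and C9-C4 are all ring bonds there, and the product is drawn with no formal charges.

Barriers are told in electronic energy, at B3LYP-D3(BJ)/def2-SVP; every barrier is taken from the separated molecules; a solvent model enters by single points alone, on the geometries optimised in the gas phase.

This step's barrier stands at 15.1 kcal/mol in a conductor-like polarizable continuum model of acetonitrile and at 14.4 kcal/mol in the SMD (solvation model based on density) continuum model of acetonitrile; that makes a shift of -0.7 kcal/mol.

With 465 steps of this class counted, the median shift of the barrier is -1.1 kcal/mol; eight of ten lie between -1.3 kcal/mol and -0.8 kcal/mol; this step, itself counted, lies above that span.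

With a further step of the class in view, to get the barrier in the SMD model of acetonitrile, take 1.1 kcal/mol off the one in the conductor-like model of acetonitrile, the margin being 0.3 kcal/mol (so far does the span reach from its median); the margin tells how well the one model's barrier can stand in for the other's, nothing on either model's accuracy.

For the step at hand, 15.1 kcal/mol less 1.1 kcal/mol gives 14.0 kcal/mol; computed in the SMD model of acetonitrile, the barrier is 14.4 kcal/mol, and that leaves 0.4 kcal/mol, outside the margin; had nothing been taken off, 0.7 kcal/mol would lie between the two.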